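The ring in which the bonds change holds five atoms at the saddle point of this step: `C/[N:6]=[N+:3](\C)[N-:9]C(=O)C(F)F.FC(F)[C:7]#[CH:5]>>C[N:6]1[N:3](C)[N:9](C(=O)C(F)F)[CH:5]=[C:7]1C(F)F`. Three of the five come from the nitrogen chain, N6, N3 and N9, and two from the triple bond, C7 and C5.

What does the chain look like as drawn? N6 carries a methyl group and is double-bonded to N3. N3 carries a methyl group of its own and a formal positive charge. N9 is singly bonded to N3, carries a formal negative charge and bears the difluoroacetyl group through its carbonyl carbon.

What does the other molecule bring? C5 is the terminal carbon of the triple bond and carries a hydrogen. C7 is the inner carbon and bears the difluoromethyl group.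

Which ends meet? The product answers that. N6 is bonded to C7, the carbon with the difluoromethyl group, and N9 is bonded to C5, the carbon with the hydrogen. The two ends of the chain thus close onto the two carbons, and N3 remains between N6 and N9.

What becomes of the drawn multiple bonds? N6-C7 forms and N9-C5 forms in the same step, while N6-N3 drops to a single bond and C7-C5 drops to a double bond.

Does any connection break as drawn? No: every atom of the two reactants stands in the product, and each pair of atoms bonded on the left is still bonded on the right.

What does the product look like? It has a five-membered ring of N6, N3, N9, C5 and C7, with no formal charge on N3 or N9. Each ring nitrogen carries one group outside the ring: a methyl group on N6, a methyl group on N3 and the difluoroacetyl group on N9. C5 keeps its hydrogen, C7 keeps its difluoromethyl group, and the one double bond of the ring runs between these two carbons.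

Energies are electronic, at B3LYP-D3(BJ)/def2-SVP; the barrier is counted from the complex of the two partners; each number in a solvent rests on single points at the gas-phase geometries and is set against the gas phase; 0.5 kcal/mol or less counts as about the same. For this closure the calculation gives a barrier of 13.9 kcal/mol in the gas phase.

The conductor-like model raises the barrier by 0.4 kcal/mol in acetonitrile and raises it by 0.2 kcal/mol in toluene: both count as about the same as in the gas phase. SMD lowers the barrier by 0.2 kcal/mol in acetonitrile and lowers it by 0.7 kcal/mol in toluene: the first counts as about the same as in the gas phase. Between the conductor-like model and SMD the barrier differs most for toluene: by 0.9 kcal/mol, SMD's being the lower.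

Charges are IAO charges. The labelled atoms are the nitrogens N6, N3 and N9 and the carbons C7 and C5 as drawn: at them N6-C7 forms, N9-C5 forms, N6-N3 drops to a single bond and C7-C5 drops to a double bond. At the transition state the labelled atoms bear 0.25 e less charge, signs aside, than at the reactant end of the path. Of every 100 steps computed alike whose labelled atoms bear over 0.10 e less charge, signs aside, at the transition state, acetonitrile in the conductor-like model lowers the barrier in 31, leaves it about the same in 35 and raises it in 34: this step is one of the 35 with about the same barrier; in SMD acetonitrile leaves this step's barrier about the same.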